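Start with what the drawing settles. In `C[n:8]1[n:3][n:4][c:2](-c2ccccc2-c2cccc(Cl)c2)[n:6]1` a methyl group sits on N8, and C2 carries a phenyl ring whose ortho position bears a second ring, a chlorophenyl group. The ring of the reactant has five atoms, four of them nitrogen. The step as drawn is `C[n:8]1[n:3][n:4][c:2](-c2ccccc2-c2cccc(Cl)c2)[n:6]1>>C[N-:8][N+:6]#[C:2]c1ccccc1-c1cccc(Cl)c1.[N:3]#[N:4]`.

As drawn, from left to right, this step is a loss of dinitrogen from a 2,5-disubstituted tetrazole to a nitrile imine.

Which bonds have to go? Two bonds break, C2-N4 and N8-N3. N3 and N4 leave as dinitrogen, joined by a triple bond. The other fragment keeps the methyl group on N8 and the biaryl group on C2, with a triple bond between C2 and N6. Its formal charges stand on N8, negative, and N6, positive.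

What should such a step cost? The forecaster reasoned that the price would be set mainly by giving up the aromatic stabilization of the tetrazole ring. It mistook the nitrogen pair for a poor leaving group, though dinitrogen is an excellent one, and argued that the pair would still be bound at both ends until late on the path. And where should the products lie? The forecaster expected them above the tetrazole in electronic energy. It reasoned that the gain from the strong dinitrogen triple bond would not pay for the lost ring stabilization and the two sigma bonds.

Before any number is believed, what exactly is being counted? What follows is electronic energy at ωB97M-V/def2-TZVP on geometries from B3LYP-D3(BJ)/def2-SVP in the gas phase wherever nothing else is named, with each barrier counted from the reactant at its lowest located minimum.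

How high is the saddle point, then? The calculation finds a barrier in electronic energy above the reactant at its lowest located minimum at ωB97M-V/def2-TZVP//B3LYP-D3(BJ)/def2-SVP in the gas phase that comes to 50.5 kcal/mol. The blind forecast of 41.0 kcal/mol for the barrier in electronic energy above the reactant at its lowest located minimum at ωB97M-V/def2-TZVP//B3LYP-D3(BJ)/def2-SVP in the gas phase was 9.5 kcal/mol too low.

Is bare electronic energy the right quantity to quote? Zero-point energy is the vibrational energy that a molecule keeps even in its lowest state. Adding it brings a barrier in electronic energy with zero-point energy above the reactant at its lowest located minimum at ωB97M-V/def2-TZVP//B3LYP-D3(BJ)/def2-SVP in the gas phase that comes to 46.9 kcal/mol. The next kind of energy to ask about is enthalpy, and here the saddle point stands at a barrier in enthalpy above the reactant at its lowest located minimum at ωB97M-V/def2-TZVP//B3LYP-D3(BJ)/def2-SVP in the gas phase that comes to 47.6 kcal/mol. What about free energy? The computed answer is a barrier in free energy (harmonic, 1 atm) above the reactant at its lowest located minimum at ωB97M-V/def2-TZVP//B3LYP-D3(BJ)/def2-SVP in the gas phase that comes to 46.4 kcal/mol. Do the low modes deserve separate care? Their treatment yields a barrier in free energy (low modes after Grimme, 1 atm) above the reactant at its lowest located minimum at ωB97M-V/def2-TZVP//B3LYP-D3(BJ)/def2-SVP in the gas phase that comes to 46.4 kcal/mol. One choice remains open, the standard state, and for it the calculation has a barrier in free energy (low modes after Grimme, 1 M) above the reactant at its lowest located minimum at ωB97M-V/def2-TZVP//B3LYP-D3(BJ)/def2-SVP in the gas phase that comes to 46.4 kcal/mol.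

Where does the step lead?

The path has a reaction energy in electronic energy between the minima at the two ends of the path at ωB97M-V/def2-TZVP//B3LYP-D3(BJ)/def2-SVP in the gas phase that comes to 23.9 kcal/mol.

The geometry method gives a reaction energy in electronic energy between the minima at the two ends of the path at B3LYP-D3(BJ)/def2-SVP in the gas phase that comes to 20.5 kcal/mol.

The separated products show a reaction energy in electronic energy between the separate, relaxed molecules of the two sides at ωB97M-V/def2-TZVP//B3LYP-D3(BJ)/def2-SVP in the gas phase that comes to 25.5 kcal/mol.

The blind forecast of 22.0 kcal/mol for the reaction energy in electronic energy between the separate, relaxed molecules of the two sides at ωB97M-V/def2-TZVP//B3LYP-D3(BJ)/def2-SVP in the gas phase was 3.5 kcal/mol too low.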